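`C[C:1](=[O:2])[N:7](C)[SiH2:9]c1ccncc1`

Start with what sits around the reacting atoms, and you can do that from the drawing alone. N7 carries a methyl group, the carbonyl carbon C1 and the silicon atom Si9. C1 carries a methyl group of its own and the oxygen O2. Si9 has two hydrogens and a pyridine ring, attached through a ring carbon.

Written out with its labels, the step is `C[C:1](=[O:2])[N:7](C)[SiH2:9]c1ccncc1>>C/[C:1]([O:2][SiH2:9]c1ccncc1)=[N:7]\C`.

What must change? Si9-O2 forms and Si9-N7 breaks. In the drawn product, N7-C1 rises to a double bond and C1-O2 drops to a single bond. As drawn, from left to right, this step is a 1,3-shift of a silyl group from nitrogen to oxygen.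

Where do the structures come from? The saddle point and the minima on both sides were optimised at B3LYP-D3(BJ)/def2-SVP in the gas phase. Every other level you meet today is a single point on those structures. So what is open? How high is the barrier of this step, and how far does the number differ from level to level? And what happens to the reaction energy?

What follows is electronic energy at B3LYP-D3(BJ)/def2-SVP in the gas phase, with each barrier counted from the reactant at its lowest located minimum, wherever nothing else is named. For the climb to the saddle point, the calculation gives a barrier of 13.7 kcal/mol at B3LYP-D3(BJ)/def2-SVP in the gas phase, in electronic energy, above the reactant at its lowest located minimum. Across the whole step, you have a reaction energy of 5.6 kcal/mol at B3LYP-D3(BJ)/def2-SVP in the gas phase, in electronic energy, between the reactant and the product, each at its lowest located minimum.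

Three further levels remain, so take them one at a time. Which comes next? Keep the basis set, change the functional, and you arrive at ωB97X-D/def2-SVP. The single points there yield a barrier of 13.6 kcal/mol at ωB97X-D/def2-SVP//B3LYP-D3(BJ)/def2-SVP in the gas phase, in electronic energy, above the reactant at its lowest located minimum. For the two ends of the step, they yield a reaction energy of 6.9 kcal/mol at ωB97X-D/def2-SVP//B3LYP-D3(BJ)/def2-SVP in the gas phase, in electronic energy, between the reactant and the product, each at its lowest located minimum. Going from B3LYP-D3(BJ)/def2-SVP to ωB97X-D/def2-SVP//B3LYP-D3(BJ)/def2-SVP, in electronic energy in the gas phase, moves the barrier, counted from the reactant at its lowest located minimum, by 0.1 kcal/mol: the two values count as about the same.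

Now change both the functional and the basis set, and you reach M06-2X/6-31G(d). On the same saddle point, you now read a barrier of 12.5 kcal/mol at M06-2X/6-31G(d)//B3LYP-D3(BJ)/def2-SVP in the gas phase, in electronic energy, above the reactant at its lowest located minimum. The two ends are separated by a reaction energy of 3.8 kcal/mol at M06-2X/6-31G(d)//B3LYP-D3(BJ)/def2-SVP in the gas phase, in electronic energy, between the reactant and the product, each at its lowest located minimum. Going from B3LYP-D3(BJ)/def2-SVP to M06-2X/6-31G(d)//B3LYP-D3(BJ)/def2-SVP, in electronic energy in the gas phase, lowers the barrier, counted from the reactant at its lowest located minimum, by 1.2 kcal/mol.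

And the remaining level? It brings another functional and another basis set again. Its single point on the saddle structure comes out as a barrier of 11.3 kcal/mol at ωB97M-V/def2-TZVP//B3LYP-D3(BJ)/def2-SVP in the gas phase, in electronic energy, above the reactant at its lowest located minimum. Its single points on the two minima come out as a reaction energy of 3.9 kcal/mol at ωB97M-V/def2-TZVP//B3LYP-D3(BJ)/def2-SVP in the gas phase, in electronic energy, between the reactant and the product, each at its lowest located minimum. Going from B3LYP-D3(BJ)/def2-SVP to ωB97M-V/def2-TZVP//B3LYP-D3(BJ)/def2-SVP, in electronic energy in the gas phase, lowers the barrier, counted from the reactant at its lowest located minimum, by 2.4 kcal/mol.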